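Start with the double bond in `CCC/[C:9]([CH3:3])=[N:4]\[OH2+:7]`. C9 carries two carbon groups, a propyl chain and the methyl group C3, and its remaining bond is the double bond to N4. N4 carries O7, and O7 has two hydrogens on it and the positive formal charge. That oxygen with its hydrogens is a water molecule still tied to nitrogen, so the starting cation is an oxime protonated on oxygen, the species a synthetic chemist thinks of in a Beckmann rearrangement.

The whole step as drawn is `CCC/[C:9]([CH3:3])=[N:4]\[OH2+:7]>>CCC[C:9]#[N+:4][CH3:3].[OH2:7]`. The right-hand side holds two separate species. One is water, O7 with its two hydrogens, now bonded to no heavy atom. The other is a cation in which N4 carries the methyl group C3 and the positive formal charge, while C9 keeps the propyl chain.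

Now go through the bonds one at a time. The methyl group has moved from carbon to nitrogen: C3-C9 breaks and C3-N4 forms. Water has gone from nitrogen: N4-O7 breaks. These changes all belong to the same step. C9 ends up with two neighbours, the chain and N4, and the link between C9 and N4 is drawn as a triple bond on the right. The propyl chain keeps all its own bonds. Both sides of the arrow carry one positive charge overall. The practical question is how high the pass between these two ends stands.

Each number in a solvent rests on single points at the gas-phase geometries, in electronic energy at B3LYP-D3(BJ)/def2-SVP, and is set against the gas phase; the barrier is counted from the minimum at the reactant end of the path; up to 0.5 kcal/mol counts as about the same. For this step the calculation finds a barrier of 12.4 kcal/mol in the gas phase. In the conductor-like model acetonitrile raises the barrier by 3.5 kcal/mol and toluene raises it by 2.0 kcal/mol. In SMD acetonitrile raises the barrier by 0.1 kcal/mol and toluene leaves it unchanged to the tenth of a kcal/mol: both count as about the same as in the gas phase. For acetonitrile SMD leaves the barrier 3.4 kcal/mol below the conductor-like model's, the larger of the two gaps between the models. By charge is meant the IAO charge. The labelled atoms are the methyl carbon C3, the chain-bearing carbon C9, the nitrogen N4 and the water oxygen O7, and at them C3-N4 forms, C3-C9 breaks, N4-O7 breaks and the double bond C9-N4 is drawn as a triple bond in the product. Signs aside, the labelled atoms bear 0.22 e more charge at the transition state than at the reactant end of the path. Take 100 steps computed alike whose labelled atoms bear over 0.10 e more charge, signs aside, at the transition state: acetonitrile in the conductor-like model lowers the barrier in 64 of them, leaves it about the same in 20 and raises it in 16; this step is among the 16 with the higher barrier; in SMD acetonitrile leaves this step's barrier about the same. On the same geometries the more reliable ωB97M-V/def2-TZVP gives this step a gas-phase barrier of 4.8 kcal/mol.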